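A: Start with the drawing, `c1cc([C@H:3]([CH2:7][CH:8]=[CH2:1])[CH:5]=[CH2:4])co1`. C3 is a stereocentre that carries four things: a hydrogen, the furan ring through one of its carbons, a vinyl group made of C5 and C4, and an allyl group made of C7, C8 and C1.

B: Then two terminal alkenes hang from one carbon, and the chain from C1 through C8, C7, C3 and C5 to C4 holds six carbons. What does the product show?

A: `c1cc(/[CH:3]=[CH:5]\[CH2:4][CH2:1][CH:8]=[CH2:7])co1`. C1-C4 forms between the two methylene ends. C7-C3 breaks. C3-C5 rises to a double bond next to the furan ring, and C8-C7 rises to a double bond at the free end of the chain.

B: And the two old alkenes?

A: C1-C8 drops to a single bond. C5-C4 drops to a single bond as well. One bond forms, one breaks, four change their order.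

B: What shape do the reacting atoms take at the saddle point?

A: A ring of six atoms, a chair. The furan ring itself keeps all its bonds and stays a substituent on C3.

B: The new alkene is drawn with the furan ring and the chain on the same side of it. Fine. Where were the structures optimised?

A: At B3LYP-D3(BJ)/def2-SVP, for the saddle point and for the minima on both sides. The other levels are single points on those structures. On conventions: unless something else is named, an energy here is an electronic energy at B3LYP-D3(BJ)/def2-SVP in the gas phase, and a barrier is counted from the reactant at its lowest located minimum.

B: Then my questions. How high is the barrier at the level of the geometry? What do the other three levels give for this same saddle point? How does each differ from the first?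

A: For the barriers, keeping the structures of the saddle point and of the minima on both sides as B3LYP-D3(BJ)/def2-SVP gave them, the barrier in electronic energy above the reactant at its lowest located minimum in the gas phase is 30.6 kcal/mol at B3LYP-D3(BJ)/def2-SVP, 34.5 kcal/mol at B3LYP/def2-SVP, 35.8 kcal/mol at M06-2X/def2-TZVP and 38.6 kcal/mol at ωB97X-D/def2-TZVP.

B: The first two names differ by the dispersion term alone. What does that term do here?

A: Taken apart, at B3LYP-D3(BJ)/def2-SVP, in electronic energy, the D3(BJ) dispersion term lowers the barrier, counted from the reactant at its lowest located minimum, by 3.9 kcal/mol.

B: Now the energy of reaction. Which side of the equation does each level put below the other?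

A: The geometry's own level yields a reaction energy in electronic energy between the separate, relaxed molecules of the two sides at B3LYP-D3(BJ)/def2-SVP in the gas phase that comes to -5.3 kcal/mol. Leaving out the dispersion term yields a reaction energy in electronic energy between the separate, relaxed molecules of the two sides at B3LYP/def2-SVP//B3LYP-D3(BJ)/def2-SVP in the gas phase that comes to -5.3 kcal/mol.

B: And the two levels with the other basis set?

A: One has a reaction energy in electronic energy between the separate, relaxed molecules of the two sides at M06-2X/def2-TZVP//B3LYP-D3(BJ)/def2-SVP in the gas phase that comes to -3.6 kcal/mol. The other has a reaction energy in electronic energy between the separate, relaxed molecules of the two sides at ωB97X-D/def2-TZVP//B3LYP-D3(BJ)/def2-SVP in the gas phase that comes to -3.8 kcal/mol.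

B: Back to the barrier, then, and to the shifts against the level of the geometry, in that same order.

A: For the third name, in electronic energy in the gas phase, the change from B3LYP-D3(BJ)/def2-SVP to M06-2X/def2-TZVP//B3LYP-D3(BJ)/def2-SVP raises the barrier, counted from the reactant at its lowest located minimum, by 5.2 kcal/mol.

B: And for the fourth?

A: There, in electronic energy in the gas phase, the change from B3LYP-D3(BJ)/def2-SVP to ωB97X-D/def2-TZVP//B3LYP-D3(BJ)/def2-SVP raises the barrier, counted from the reactant at its lowest located minimum, by 8.0 kcal/mol.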